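I start with what is drawn. The first molecule is `O=[N+]([O-])c1ccc([C:4]#[N+:6][CH2-:2])cc1`. C4 carries the para-nitrophenyl ring and is bonded to N6. N6 is bonded to C2, a methylene end with a formal negative charge. The second molecule is `N#CC[C:5]#[CH:8]`. C5 carries the cyanomethyl group and C8 carries only hydrogen. So each molecule offers two carbon ends. C4 and C5 are the substituted ones. C2 and C8 have only hydrogen on them.

I see two ways to pair these ends. I write the first one out: `O=[N+]([O-])c1ccc([C:4]#[N+:6][CH2-:2])cc1.N#CC[C:5]#[CH:8]>>N#CC[C:5]1=[CH:8][C:4](c2ccc([N+](=O)[O-])cc2)=[N:6][CH2:2]1`. Here C4-C8 forms and C2-C5 forms. The substituted carbon C4 meets the unsubstituted carbon C8, and that gives the path its name: substituted carbon at unsubstituted carbon. I write the second one out: `O=[N+]([O-])c1ccc([C:4]#[N+:6][CH2-:2])cc1.N#CC[C:5]#[CH:8]>>N#CC[C:5]1=[CH:8][CH2:2][N:6]=[C:4]1c1ccc([N+](=O)[O-])cc1`. Here C4-C5 forms and C2-C8 forms. C4 meets the substituted carbon C5, so this is the substituted carbon at substituted carbon path. Both products are five-membered rings with one nitrogen. In the first ring, the carbon with the aryl group and the carbon with the cyanomethyl group have one ring carbon between them. In the second ring they are neighbours.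

What could one say from the structures alone? The forecaster reasoned that the aryl group on C4 and the cyanomethyl arm on C5 would get in each other's way in one forming bond. It thought that this would push the barrier up on the substituted carbon at substituted carbon path. The forecaster argued that C4 meeting the bare C8 and the small C2 meeting C5 would relieve this. It judged that the terminal carbon C8 would carry the larger unoccupied-orbital amplitude and would engage C4 well. The forecaster expected that the substituted carbon at unsubstituted carbon path would have the lower barrier. It guessed a definite size for the gap as well.

The level is ωB97M-V/def2-TZVP//B3LYP-D3(BJ)/def2-SVP in the gas phase, the energies are given in electronic energy and a barrier is counted from the separated molecules, unless something else is named. Now the barriers. The blind forecast that the substituted carbon at unsubstituted carbon path would have the lower barrier does not hold: the barrier in electronic energy above the separated molecules at ωB97M-V/def2-TZVP//B3LYP-D3(BJ)/def2-SVP in the gas phase on the substituted carbon at unsubstituted carbon path, 6.5 kcal/mol, is higher than that on the substituted carbon at substituted carbon path, 4.7 kcal/mol. The blind forecast of 3.0 kcal/mol for the gap by which the substituted carbon at unsubstituted carbon path would lie below the other, both barriers taken in electronic energy above the separated molecules at ωB97M-V/def2-TZVP//B3LYP-D3(BJ)/def2-SVP in the gas phase, came out 4.8 kcal/mol too large.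

I pin down the gap between the two paths. The barrier in electronic energy above the separated molecules at ωB97M-V/def2-TZVP//B3LYP-D3(BJ)/def2-SVP in the gas phase of the substituted carbon at unsubstituted carbon path lies 1.8 kcal/mol above that of the substituted carbon at substituted carbon path. The substituted carbon at substituted carbon path is favoured over the substituted carbon at unsubstituted carbon path, of the paths computed.

Now I go to the transition states themselves. What do the forming bonds look like there? Charges are IAO charges and bond orders are Wiberg bond orders in the IAO basis, at B3LYP-D3(BJ)/def2-SVP. Take the pair C4-C5 and C2-C8. The saddle point has 2.45 Å for C4-C5 and 2.45 Å for C2-C8 at the transition state of the substituted carbon at substituted carbon path. At the transition state of the substituted carbon at substituted carbon path, C2-C8 and C4-C5 are about equally far along. Then the other pair, C4-C8 and C2-C5. C2-C5 at the transition state of the substituted carbon at unsubstituted carbon path, 2.58 Å, is longer than C4-C8, 2.37 Å. At the transition state of the substituted carbon at unsubstituted carbon path, C4-C8 and C2-C5 are about equally far along. Where do the two saddle points stand on their paths? The transition state is early in both paths.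

I turn to the dipole carbons. C2 comes up for comparison. The charge on C2 at the transition state of the substituted carbon at unsubstituted carbon path, -0.25 e, is more negative than that at the transition state of the substituted carbon at substituted carbon path, -0.22 e. For C4 the pair is a charge of 0.05 e on C4 at the transition state of the substituted carbon at substituted carbon path and a charge of 0.07 e on C4 at the transition state of the substituted carbon at unsubstituted carbon path.

Now the products of the two paths. The reaction energy in electronic energy between the separate, relaxed molecules of the two sides at ωB97M-V/def2-TZVP//B3LYP-D3(BJ)/def2-SVP in the gas phase on the substituted carbon at unsubstituted carbon path, -99.8 kcal/mol, is lower than that on the substituted carbon at substituted carbon path, -98.4 kcal/mol.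

One more question: what do the barriers look like at the level of the geometries? The barrier in electronic energy above the separated molecules at B3LYP-D3(BJ)/def2-SVP in the gas phase on the substituted carbon at substituted carbon path, 1.9 kcal/mol, is lower than that on the substituted carbon at unsubstituted carbon path, 3.6 kcal/mol.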